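`C[N:6]1[CH2:3][C@@H:9](C(F)(F)F)[C:5]1=O`

Which of the bonds C9-C5, C3-N6, C9-C3 and N6-C5 have to be made or broken in `C[N:6]1[CH2:3][C@@H:9](C(F)(F)F)[C:5]1=O>>C[N:6]=[C:5]=O.FC(F)(F)[CH:9]=[CH2:3]`?

As drawn, from left to right, this step is a [2+2] cycloreversion of a beta-lactam to an alkene and an isocyanate.

What stands on the left? The reactant `C[N:6]1[CH2:3][C@@H:9](C(F)(F)F)[C:5]1=O` is one molecule with a four-membered ring of three carbons and one nitrogen. N6 carries a methyl group and is bonded to C3 and C5. C3 is a methylene carbon between N6 and C9. C9 carries one hydrogen and the trifluoromethyl group, and it is the stereocentre of the drawing. C5 is the carbonyl carbon, bonded to C9 and N6.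

What stands on the right? There are two separate molecules. In the isocyanate `C[N:6]=[C:5]=O`, N6 carries the methyl group and a double bond to C5, and C5 has a second double bond, to oxygen. In the alkene `[CH2:3]=[CH:9]C(F)(F)F`, C3 is a methylene end with a double bond to C9, and C9 carries one hydrogen and the trifluoromethyl group.

Which bonds differ between the two sides? C9-C5 breaks and C3-N6 breaks. C9-C3 rises to a double bond, and N6-C5 rises to a double bond. The stereocentre at C9 is gone on the product side.

Reaction energies are differences between the separate, relaxed molecules of the two sides; electronic energies in the gas phase are used throughout; the two levels differ in how the energy is computed, not in the structures: the geometries are those of B3LYP-D3(BJ)/def2-SVP.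

From M06-2X/def2-TZVP to ωB97M-V/def2-TZVP this step's reaction energy goes from 16.0 kcal/mol to 18.5 kcal/mol: a shift of +2.5 kcal/mol.

For this class (46 counted steps), the same change of level shifts the reaction energy by +2.5 kcal/mol in the median, by +1.6 kcal/mol to +3.2 kcal/mol in eight of ten; among those counted, this step lies inside that span.

With a further step of this class in hand, the estimate of the reaction energy at ωB97M-V/def2-TZVP is the value at M06-2X/def2-TZVP plus 2.5 kcal/mol, with a margin of 0.9 kcal/mol, as far as that span reaches from the median; the margin tells how well the one level can stand in for the other in this class, not how accurate either is.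

Worked on this step, 16.0 kcal/mol plus 2.5 kcal/mol makes 18.5 kcal/mol: the value at ωB97M-V/def2-TZVP, to the tenth.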